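`[BH3-:6][NH3+:2].FC(F)[C:9](c1ccc(Br)cc1)=[O:3]`

What does exchanging the 4-bromophenyl group on C9 for a 2-chlorophenyl group do to the transfer of H6 and H2 onto the ketone? The reaction as drawn for the 4-bromophenyl member is `[BH3-:6][NH3+:2].FC(F)[C:9](c1ccc(Br)cc1)=[O:3]>>[BH2:6][NH2:2].FC(F)[C@@H:9](c1ccc(Br)cc1)[OH:3]`, and the 2-chlorophenyl member uses the ketone `[O:3]=[C:9](c1ccccc1Cl)C(F)F` in place of `[O:3]=[C:9](c1ccc(Br)cc1)C(F)F`. C9 carries O3, a difluoromethyl group and the aryl ring. The varied group thus sits directly on C9, an atom that gains a bond. In the 4-bromophenyl group the bromine stands on the ring carbon opposite the one joined to C9; in the 2-chlorophenyl group the chlorine stands on the ring carbon next to it. On the other partner, H6 sits on B6, H2 sits on N2, and B6 is bonded to N2. H6-C9 and H2-O3 form, while B6-H6 and H2-N2 break.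

The forecaster pictured the para bromine as acting weakly on the carbonyl across the ring. The forecaster reasoned that conjugation with the coplanar ring would damp the ketone in that member. The forecaster expected the ortho chlorine to pull on C9 from close by. The chlorine should also twist the ring out of the carbonyl plane and remove part of that conjugation. It should also stand near the path of the incoming reagent and take back part of the gain. The forecaster concluded that the 2-chlorophenyl member would have the lower barrier, and it guessed the size of the gap.

What follows is electronic energy at ωB97M-V/def2-TZVP on geometries from B3LYP-D3(BJ)/def2-SVP in the gas phase wherever nothing else is named, with each barrier counted from the separated molecules. On the direction of the change, the blind forecast that the 2-chlorophenyl member would have the lower barrier holds: the barrier in electronic energy above the separated molecules at ωB97M-V/def2-TZVP//B3LYP-D3(BJ)/def2-SVP in the gas phase for the 2-chlorophenyl member, 1.6 kcal/mol, is lower than that for the 4-bromophenyl member, 3.1 kcal/mol. The blind forecast of 1.2 kcal/mol for the gap by which the 2-chlorophenyl member would lie below the other, both barriers taken in electronic energy above the separated molecules at ωB97M-V/def2-TZVP//B3LYP-D3(BJ)/def2-SVP in the gas phase, came out 0.3 kcal/mol too small, which counts as a hit. Between the two members, the barrier in electronic energy above the separated molecules at ωB97M-V/def2-TZVP//B3LYP-D3(BJ)/def2-SVP in the gas phase of the 4-bromophenyl member lies 1.5 kcal/mol above that of the 2-chlorophenyl member.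

The bond orders are of Wiberg's kind, in the IAO basis and the charges are IAO charges, at B3LYP-D3(BJ)/def2-SVP. At the transition state the bond to ask about is H6-C9, which forms at the atom carrying the varied group; B6-H6, H2-O3 and H2-N2 come then. The two members are about the same in the H2-O3 distance, the H6-C9 distance, the H2-N2 distance, the B6-H6 distance, the charge on H2, the charge on N2, the charge on B6, the charge on H6, the charge on C9 and the charge on O3, all at the transition state. The transition state is early in both members.

Within the 4-bromophenyl member, at the transition state of the 4-bromophenyl member, H2-O3 is less advanced than H6-C9, and at the transition state of the 4-bromophenyl member, H6-C9 is further along than H2-N2. For the two bonds at H2, H2-O3 and H2-N2 are about equally far along at the transition state of the 4-bromophenyl member. On the boron side, at the transition state of the 4-bromophenyl member, B6-H6 is further along than H2-O3, and B6-H6 is further along than H2-N2 at the transition state of the 4-bromophenyl member. Within the 2-chlorophenyl member, at the transition state of the 2-chlorophenyl member, H2-O3 is less advanced than B6-H6, and at the transition state of the 2-chlorophenyl member, B6-H6 is further along than H2-N2.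

For the end of the step, the reaction energy in electronic energy between the separate, relaxed molecules of the two sides at ωB97M-V/def2-TZVP//B3LYP-D3(BJ)/def2-SVP in the gas phase for the 4-bromophenyl member, -25.5 kcal/mol, is higher than that for the 2-chlorophenyl member, -30.0 kcal/mol. Finally, the barrier in electronic energy above the separated molecules at B3LYP-D3(BJ)/def2-SVP in the gas phase for the 4-bromophenyl member, -2.9 kcal/mol, is higher than that for the 2-chlorophenyl member, -5.2 kcal/mol.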